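The forecaster could see the two structures and the list of bonds that change, and could see no number from the calculation. As a synthetic chemist, I start from the same drawing. The reaction is `C/[C:3](C1OCCO1)=[S+:5]\[O-:4].O=C[CH:9]=[CH2:8]>>C[C@@:3]1(C2OCCO2)[S:5][O:4][CH2:8][C@@H:9]1C=O`.

The step drawn here, read from left to right, is a 1,3-dipolar cycloaddition of a sulfine (a thiocarbonyl oxide) to an alkene.

Here partner A is `C/[C:3](=[S+:5]\[O-:4])C1OCCO1`, which bears C3, O4 and S5, and partner B is `[CH2:8]=[CH:9]C=O`, which bears C8 and C9. In partner A, C3 carries a methyl group and a dioxolane ring and is double-bonded to S5. S5 carries the positive charge, and O4, attached to S5, carries the negative one. In partner B, C8 is the methylene end of the alkene and C9 carries the aldehyde group. The two new bonds are C3-C9 and O4-C8, and they close a five-membered ring made of C3, S5, O4, C8 and C9. C3-S5 drops to a single bond. C9-C8 drops to a single bond as well. The transition state in question is the endo one, with the aldehyde carbonyl group s-trans to the C9-C8 double bond, and its reacting atoms form a ring of five atoms.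

The forecaster pictured O4 as the most nucleophilic atom of the dipole. It judged C8 to be the electrophilic end of the alkene. The forecaster reasoned that the O4-C8 contact should therefore be the shorter one at the transition state. The forecaster expected the C3-C9 contact to be noticeably longer, since C3 would become a fully substituted carbon and C9 should be the less electrophilic alkene end. The forecaster concluded that the transition state would be central. On the energy side, the forecaster reasoned that the electronic climb should be moderate. It expected that bringing two molecules together would add a heavy cost in free energy. It also thought that the fully substituted C3 would add a further cost.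

Now the calculation. The path runs in one stage. How long are the two new contacts at the top of the climb? The optimised structure has C3-C9 at 2.38 Å at the transition state. The forecast of 2.45 Å for C3-C9 was 0.07 Å too long, which counts as a hit. The other contact shows O4-C8 at 1.92 Å. The forecast of 2.05 Å for O4-C8 was 0.13 Å too long, which counts as a hit. For comparison, the finished ring has C3-C9 at 1.57 Å at the product end of the path and O4-C8 at 1.42 Å.

Lengths tell only part of the story for a chemist who thinks in bonds, and bond orders come next. Here the charges are IAO charges and the bond orders are of Wiberg's kind, in the IAO basis, at B3LYP-D3(BJ)/def2-SVP. The two new bonds show a C3-C9 bond order of 0.30 at the transition state and an O4-C8 bond order of 0.47. The bonds already present in the partners show a C3-S5 bond order of 1.31, a C9-C8 bond order of 1.40 and an S5-O4 bond order of 1.08. Put as progress, C3-C9 has made 31% of its change in bond order. Likewise, O4-C8 has made 48% of its change in bond order. The two forming bonds have made 40% of their change in bond order on average. The blind forecast that the transition state would be central does not hold: the transition state is early.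

What about electrons passing between the two molecules? Partner A has given up 0.04 e of charge at the transition state, and partner B has taken up 0.04 e of charge at the transition state. Among the frontier orbitals of the separated molecules, the gap from the HOMO of partner B to the LUMO of partner A at B3LYP-D3(BJ)/def2-SVP, 5.2 eV, is larger than the gap from the HOMO of partner A to the LUMO of partner B at B3LYP-D3(BJ)/def2-SVP, 4.6 eV.

That leaves the price of reaching this structure, which is what a chemist planning the reaction wants to know. From here on, energies are given in free energy (harmonic, 1 M) at ωB97M-V/def2-TZVP//B3LYP-D3(BJ)/def2-SVP in the gas phase, unless something else is named, and a barrier is counted from the separated molecules. The overall balance of the step is a -13.4 kcal/mol reaction energy in free energy (harmonic, 1 M) between the separate, relaxed molecules of the two sides at ωB97M-V/def2-TZVP//B3LYP-D3(BJ)/def2-SVP in the gas phase. The climb can be split into the work of reshaping each partner and the attraction between them: the 17.9 kcal/mol of electronic energy to distort partner A, the 8.8 kcal/mol of electronic energy to distort partner B and the electronic interaction energy of -18.8 kcal/mol between them add up to the barrier of 7.9 kcal/mol in electronic energy above the separated molecules at B3LYP-D3(BJ)/def2-SVP in the gas phase. Turning to free energy, the barrier in free energy (harmonic, 1 M) above the separated molecules in the gas phase, always with the saddle point and the minima on both sides as optimised at B3LYP-D3(BJ)/def2-SVP, comes to 21.1 kcal/mol at B3LYP-D3(BJ)/def2-SVP, 31.3 kcal/mol at B3LYP/6-31G(d), 26.3 kcal/mol at ωB97X-D/def2-SVP, 36.1 kcal/mol at ωB97X-D/def2-TZVP and 32.9 kcal/mol at ωB97M-V/def2-TZVP. The blind forecast of 26.0 kcal/mol for the barrier in free energy (harmonic, 1 M) above the separated molecules at ωB97M-V/def2-TZVP//B3LYP-D3(BJ)/def2-SVP in the gas phase was 6.9 kcal/mol too low.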